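What happens when this ketene meets this aldehyde, and how high is the barrier?

Let us read the drawing before anything else: `CC[C:3](C)=[C:6]=O.COC(=O)OC[CH:2]=[O:7]>>CC[C@:3]1(C)[C:6](=O)[O:7][C@@H:2]1COC(=O)OC`. Take the left partner. C3 carries an ethyl group and a methyl group, has no hydrogen, and is double-bonded to C6. C6 is in turn double-bonded to an unlabelled oxygen, so it stands between two double bonds and carries no other group. That pair of adjacent double bonds is what makes this molecule a ketene.

Now the right partner. C2 is an aldehyde carbon: it carries one hydrogen, is double-bonded to O7, and has a methylene group as its other neighbour. That methylene group is bonded to an oxygen of a methyl carbonate group, and none of the carbonate atoms is labelled.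

Turn to the product side. C3 is now bonded to C2, and C6 is now bonded to O7. Walk round the ring: C3, C6, O7, C2 and back to C3. That makes four ring atoms, so the product is a four-membered lactone. C6 keeps its unlabelled oxygen as a carbonyl group. C3 keeps its ethyl and methyl groups and now has four carbon neighbours. C2 keeps its hydrogen and its methylene arm, and the carbonate group appears unchanged. Both C3 and C2 are stereocentres as drawn. Every atom of both partners is still there in the product, so two molecules have become one. What remains to ask is what this step costs.

Each number in a solvent rests on single points at the gas-phase geometries, in electronic energy at B3LYP-D3(BJ)/def2-SVP, and is set against the gas phase; the barrier is counted from the complex of the two partners; up to 0.5 kcal/mol counts as about the same.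

For the step as drawn, the calculation finds a barrier of 26.2 kcal/mol in the gas phase.

The conductor-like model raises the barrier by 0.1 kcal/mol in acetonitrile and raises it by 0.1 kcal/mol in toluene: both count as about the same as in the gas phase.

SMD raises the barrier by 0.1 kcal/mol in acetonitrile and leaves it unchanged to the tenth of a kcal/mol in toluene: both count as about the same as in the gas phase.

For each solvent the two continuum models, the conductor-like one and SMD, give barriers within 0.5 kcal/mol of each other.

The charges are IAO charges.

The labelled atoms are C3, the ketene carbon with the ethyl and methyl groups; C6, the ketene carbon bonded to oxygen; C2, the aldehyde carbon; and O7, the aldehyde oxygen: C3-C2 and C6-O7 form, while C3-C6 and C2-O7 each drop to a single bond.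

Signs aside, the labelled atoms bear about as much charge at the transition state as at the reactant end of the path.

Take 100 steps computed alike whose labelled atoms bear about as much charge, signs aside, at the transition state: acetonitrile in the conductor-like model lowers the barrier in 46 of them, leaves it about the same in 36 and raises it in 18; this step is among the 36 with about the same barrier; in SMD acetonitrile leaves this step's barrier about the same.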